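Let us read the drawing before anything else. The reactant is `[H]/[N:4]=[C:8](\C=O)[O:6][CH3:2]`. The central carbon C8 carries three things: the imine nitrogen N4, which bears one hydrogen; the oxygen O6, which bears the methyl carbon C2; and a formyl group that takes no part in the bond changes. The product is `O=C[C:8](=[O:6])[NH:4][CH3:2]`, where the same methyl group sits on nitrogen and C8 is drawn with a double bond to O6.

So what has to change? C2-O6 breaks and C2-N4 forms. In the drawings N4-C8 drops to a single bond and C8-O6 rises to a double bond. The four atoms N4, C8, O6 and C2 make up a ring of four at the saddle point, and the methyl carbon is held between the two heteroatoms.

What would one say with only these structures on the board? The forecaster pictured a displacement at a saturated carbon with nucleophile and leaving group forced onto the same side of the methyl group. It reasoned that such an arrangement could not reach the collinear geometry that a methyl transfer wants. The forecaster argued that the nitrogen lone pair would overlap poorly with the carbon-oxygen antibond in so small a ring. It also thought that the formyl group would make the nitrogen a weaker nucleophile, so the barrier should be very high. On geometry, the forecaster expected the small ring to force the two partial bonds to nearly equal lengths. The forecaster judged that the breaking bond would be stretched from a shorter resting length than the one the forming bond reaches, so its loss of bond order should be marginally the further along of the two.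

Now the picture at the saddle point. We want reference lengths to hold beside it, and the calculation gives C2-O6 at 1.44 Å in the reactant as the data set optimised it and C2-N4 at 1.45 Å in the product as the data set optimised it. For the saddle point itself it gives 2.15 Å for C2-O6 and 2.20 Å for C2-N4 at the transition state. On the breaking bond: the forecast of 1.95 Å for C2-O6 came out 0.20 Å too short. On the forming bond: the forecast of 2.05 Å for C2-N4 came out 0.15 Å too short, which counts as a hit.

How far has each bond come? A word on definitions for that: charges are IAO charges and bond orders are Wiberg bond orders in the IAO basis, at B3LYP-D3(BJ)/def2-SVP on the data set's geometries. The calculation gives C2-O6 with a bond order of 0.39 at the transition state and C2-N4 with a bond order of 0.43. As shares of the whole change: C2-O6 has made 59% of its change in bond order, and C2-N4 has made 42% of its change in bond order. On the two changing bonds: the blind forecast that C2-O6 would be further along than C2-N4 at the transition state holds: C2-O6 is further along than C2-N4 at the transition state. The backbone of the ring has N4-C8 with a bond order of 1.57 at the transition state and C8-O6 with a bond order of 1.37. Where does that place the saddle point between the two sides? On average, the two forming and breaking bonds have made 50% of their change in bond order on average, and the transition state is central.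

Where does the charge sit while the methyl group hangs between the two heteroatoms? For oxygen the calculation gives O6 with a charge of -0.33 e in the reactant as the data set optimised it and O6 with a charge of -0.46 e at the transition state. For the methyl carbon it gives C2 with a charge of -0.18 e in the reactant as the data set optimised it and C2 with a charge of -0.20 e at the transition state. The motion at the saddle point has a single imaginary frequency of 588i cm-1.

Only now do we turn to the energies. We fix the convention: energies are given in enthalpy at B97-D3/def2-mSVP in the gas phase, unless something else is named, and a barrier is counted from the reactant as the data set optimised it. Bond orders, charges and any energy named at B3LYP-D3(BJ)/def2-SVP are ours, on the geometries of the data set of Grambow, Pattanaik and Green; the energies at B97-D3/def2-mSVP are that set's own; it checked that the motion of the imaginary mode fits the bonds that change, and it reports no path followed down from the saddle point. The data set lists this step in the opposite direction: the side told here as the reactant is the one that it lists as the product, and the barrier told here is counted from the data set's own energies of the saddle point and of that side. For the shift of the methyl group the calculation gives a barrier of 46.5 kcal/mol in enthalpy at B97-D3/def2-mSVP in the gas phase (above the reactant as the data set optimised it). On the height of the barrier: the blind forecast of 62.0 kcal/mol for the barrier in enthalpy at B97-D3/def2-mSVP in the gas phase (above the reactant as the data set optimised it) came out 15.5 kcal/mol too high. How do the two sides compare? The calculation gives a -19.2 kcal/mol reaction energy in enthalpy at B97-D3/def2-mSVP in the gas phase (between the two sides as the data set optimised them). For the way back from the product it gives a 65.7 kcal/mol reverse barrier in enthalpy at B97-D3/def2-mSVP in the gas phase (above the product as the data set optimised it).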